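The ring of atoms in which the bonds change at the saddle point of `C1C[N+:7]([O-:8])=[CH:2]C1.CN(C)[C:6]#[N:5]>>CN(C)[C:6]1=[N:5][C@@H:2]2CCC[N:7]2[O:8]1` has five members: C2, N7 and O8 from one molecule, C6 and N5 from the other. The step drawn here, read from left to right, is a 1,3-dipolar cycloaddition of a nitrone to a nitrile. The nitrone `[O-:8][N+:7]1=[CH:2]CCC1` is cyclic, and its five-membered ring holds N7, C2 and three methylene groups. C2 bears one hydrogen and a double bond to N7, and its remaining single bond joins it to a ring methylene group. N7 carries the formal positive charge and has a single bond to the other methylene group next to it in the ring. O8 is a terminal oxygen on N7 and carries the formal negative charge. The nitrile `CN(C)[C:6]#[N:5]` is dimethylcyanamide. C6 is triply bonded to N5, and its other substituent is a dimethylamino group, whose nitrogen holds two methyl groups. N5 is a terminal nitrogen and bears nothing beyond its bond to C6. Two bonds form between the molecules. C2-N5 forms between the carbon end of the nitrone and the terminal nitrogen of the nitrile. O8-C6 forms between the oxygen of the nitrone and the nitrile carbon that bears the dimethylamino group. C2-N7 drops to a single bond, and N5-C6 drops to a double bond. All atoms of both molecules are kept in the bicyclic product `CN(C)[C:6]1=[N:5][C@@H:2]2CCC[N:7]2[O:8]1`, whose new five-membered ring of C2, N5, C6, O8 and N7 shares C2-N7 with the ring of the nitrone. N7 and O8 carry no formal charge there, and O8 remains bonded to N7. C2 keeps its hydrogen and is a stereocentre as drawn, and C6 bears the dimethylamino group beside its double bond to N5. Both barriers count from the separated molecules, at B3LYP-D3(BJ)/def2-SVP, with geometries and harmonic frequencies of that level, as ideal gases at 298.15 K and 1 atm each; in this class two molecules meet at the saddle point. Added here are the changes in zero-point energy and thermal enthalpy and the entropy term, which is minus the temperature times the change in entropy. This reaction's barrier: 4.0 kcal/mol in electronic energy, 18.4 kcal/mol in free energy; the correction is +14.4 kcal/mol. Two molecules become one unit at the saddle point, so free motion turns into vibration: the entropy term alone comes to +13.4 kcal/mol. In the 49 reactions counted for this class the median correction is +14.1 kcal/mol, four in five from +13.5 kcal/mol to +14.8 kcal/mol; here it lies inside that range. For a further reaction of the class: its electronic barrier plus 14.1 kcal/mol, margin 0.7 kcal/mol: enough in at least four of five counted reactions. 4.0 kcal/mol plus 14.1 kcal/mol makes 18.1 kcal/mol; computed: 18.4 kcal/mol; the gap, 0.3 kcal/mol, lies inside the margin.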